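`C[S@@H+:9][Si-:1](c1ccc(Br)cc1)c1ccc(Br)cc1`

Student: Everybody quotes "the barrier" of this hydrogen shift, so which number is it?

Tutor: Start from the bonds. S9-H9 has to break and Si1-H9 has to form, and H9 is the atom that travels. The reaction as drawn is `C[S@@H+:9][Si-:1](c1ccc(Br)cc1)c1ccc(Br)cc1>>C[S:9][SiH:1](c1ccc(Br)cc1)c1ccc(Br)cc1`. On the left, S9 carries a formal positive charge and holds a methyl group, H9 and Si1, while Si1 carries a formal negative charge and two bromophenyl groups. On the right, both formal charges are gone, and Si1 holds the former H9 as well as S9 and the two bromophenyl groups.

The step drawn here, read from left to right, is a shift of a hydrogen from sulfur to silicon in the Lewis adduct of a silylene with a single thiol molecule, the second half of the insertion into the S-H bond, computed in the gas phase.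

One saddle point lies between these two structures, and every figure we meet belongs to it. Three questions are open. How high is it in bare electronic energy? Where does it stand in the other kinds of energy? What becomes of it when the geometries stay and the level of theory is exchanged?

Before any figure, we need a convention: energies are given in electronic energy at ωB97M-V/def2-TZVP//B3LYP-D3(BJ)/def2-SVP in the gas phase and a barrier is counted from the reactant at its lowest located minimum, unless something else is named. On that footing, the calculation finds a 16.2 kcal/mol barrier at ωB97M-V/def2-TZVP//B3LYP-D3(BJ)/def2-SVP in the gas phase, in electronic energy, above the reactant at its lowest located minimum.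

Now take the kinds of energy one at a time. Zero-point energy brings us to a 14.1 kcal/mol barrier at ωB97M-V/def2-TZVP//B3LYP-D3(BJ)/def2-SVP in the gas phase, in electronic energy with zero-point energy, above the reactant at its lowest located minimum. The thermal terms lead on to a 13.8 kcal/mol barrier at ωB97M-V/def2-TZVP//B3LYP-D3(BJ)/def2-SVP in the gas phase, in enthalpy, above the reactant at its lowest located minimum. The next quantity is the one that enters the exponent of a rate constant for crossing the saddle point. Its first value here is a 14.3 kcal/mol barrier at ωB97M-V/def2-TZVP//B3LYP-D3(BJ)/def2-SVP in the gas phase, in free energy (harmonic, 1 atm), above the reactant at its lowest located minimum. The treatment of the low modes then yields a 14.2 kcal/mol barrier at ωB97M-V/def2-TZVP//B3LYP-D3(BJ)/def2-SVP in the gas phase, in free energy (low modes after Grimme, 1 atm), above the reactant at its lowest located minimum. The standard state remains, and switching it yields a 14.3 kcal/mol barrier at ωB97M-V/def2-TZVP//B3LYP-D3(BJ)/def2-SVP in the gas phase, in free energy (harmonic, 1 M), above the reactant at its lowest located minimum and a 14.2 kcal/mol barrier at ωB97M-V/def2-TZVP//B3LYP-D3(BJ)/def2-SVP in the gas phase, in free energy (low modes after Grimme, 1 M), above the reactant at its lowest located minimum.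

Next, hold the structures and exchange the level of theory. Keeping the structures of the saddle point and of the minima on both sides as B3LYP-D3(BJ)/def2-SVP gave them, the barrier in electronic energy above the reactant at its lowest located minimum in the gas phase is 13.3 kcal/mol at B3LYP-D3(BJ)/def2-SVP, 14.6 kcal/mol at B3LYP-D3(BJ)/6-31G(d), 16.5 kcal/mol at M06-2X/6-31G(d), 12.1 kcal/mol at PBE0-D3(BJ)/def2-SVP and 16.2 kcal/mol at ωB97M-V/def2-TZVP. Each of these can also be placed against the level that supplied the geometries. With the functional kept and the basis set changed, set against B3LYP-D3(BJ)/def2-SVP, B3LYP-D3(BJ)/6-31G(d)//B3LYP-D3(BJ)/def2-SVP raises the barrier, counted from the reactant at its lowest located minimum, by 1.3 kcal/mol; both barriers are in electronic energy in the gas phase. With the functional changed and the basis set kept, set against B3LYP-D3(BJ)/def2-SVP, PBE0-D3(BJ)/def2-SVP//B3LYP-D3(BJ)/def2-SVP lowers the barrier, counted from the reactant at its lowest located minimum, by 1.2 kcal/mol; both barriers are in electronic energy in the gas phase. With both of them changed, set against B3LYP-D3(BJ)/def2-SVP, M06-2X/6-31G(d)//B3LYP-D3(BJ)/def2-SVP raises the barrier, counted from the reactant at its lowest located minimum, by 3.2 kcal/mol; both barriers are in electronic energy in the gas phase.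

Where does the step lead? H9 ends up on Si1, and the product carries no formal charges. The step has a -46.9 kcal/mol reaction energy at B3LYP-D3(BJ)/def2-SVP in the gas phase, in electronic energy, between the minima at the two ends of the path. It also has a -49.4 kcal/mol reaction energy at ωB97M-V/def2-TZVP//B3LYP-D3(BJ)/def2-SVP in the gas phase, in electronic energy, between the minima at the two ends of the path.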